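`CC(=O)O[C@@H:2]1[O:9][CH:4]=[C:3]1C`

How far has the ring oxygen O9 moved away from C2 by the time this small ring reaches its saddle point? Let us put the step on the board: `CC(=O)O[C@@H:2]1[O:9][CH:4]=[C:3]1C>>CC(=O)O/[CH:2]=[C:3](\C)[CH:4]=[O:9]`. As drawn, from left to right, this step is a four-electron ring opening of a 2H-oxete.

We begin by reading the left-hand structure. It holds a ring of four atoms, one of them oxygen. C2 is the saturated ring carbon: it bears a hydrogen and the acetoxy group, and it is bonded to both O9 and C3. C3 bears a methyl group, and C4 bears a hydrogen. The right-hand structure is an open chain, with the acetoxy group still on C2 and a carbonyl group at the far end.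

Now we list the changes. O9-C2 breaks, and that is the one bond that goes; no new bond forms. O9-C4 rises to a double bond, C3-C2 rises to a double bond, and C4-C3 drops to a single bond. This leaves us with several questions. How long is the breaking bond at the saddle point? How far has each of the four bonds come there? Does O9 take up charge as it parts from C2?

We take the length of the breaking bond from the optimised structures, which have O9-C2 at 1.47 Å at the reactant end of the path and O9-C2 at 1.96 Å at the transition state. For the electronic picture, we need our terms: the charges are IAO charges and the bond orders are of Wiberg's kind, in the IAO basis, at B3LYP-D3(BJ)/def2-SVP. O9-C2 stands at 49% of its change in bond order at the transition state, with an O9-C2 bond order of 0.49. The three other bonds on our list carry an O9-C4 bond order of 1.35, a C3-C2 bond order of 1.17 and a C4-C3 bond order of 1.51.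

Next, the charges at the two atoms of the breaking bond. For the oxygen we have -0.39 e on O9 at the reactant end of the path and -0.45 e on O9 at the transition state. For the carbon we have 0.28 e on C2 at the reactant end of the path and 0.24 e on C2 at the transition state.

Where does this place the saddle point between the two ends? The transition state is central, and along the path the bonds change in one stage.

How high is the climb? Barriers are counted from the reactant at its lowest located minimum; unless something else is named they are given in electronic energy with zero-point energy, in the gas phase, at M06-2X/def2-TZVP//B3LYP-D3(BJ)/def2-SVP. Keeping the structures of the saddle point and of the minima on both sides as B3LYP-D3(BJ)/def2-SVP gave them, the barrier in electronic energy with zero-point energy above the reactant at its lowest located minimum in the gas phase is 16.6 kcal/mol at B3LYP-D3(BJ)/def2-SVP, 20.0 kcal/mol at PBE0-D3(BJ)/def2-SVP, 19.0 kcal/mol at PBE0-D3(BJ)/def2-TZVP, 19.8 kcal/mol at ωB97X-D/6-311+G(d,p) and 22.3 kcal/mol at M06-2X/def2-TZVP.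

What does a continuum of acetonitrile do to that climb? Going from the gas phase to the SMD (solvation model based on density) continuum model of acetonitrile at B3LYP-D3(BJ)/def2-SVP, in electronic energy, moves the barrier, counted from the reactant at its lowest located minimum, by 0.6 kcal/mol, which counts as about the same.

And where does the step end? Beyond the saddle point, the open chain lies at a reaction energy of -27.2 kcal/mol in electronic energy with zero-point energy between the separate, relaxed molecules of the two sides at M06-2X/def2-TZVP//B3LYP-D3(BJ)/def2-SVP in the gas phase.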